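Student: How high is the barrier of this step, and how far does the number differ from one level to another?

Tutor: Let us begin with the two molecules as drawn. In `C[C:4]1=[N+:6]([O-:8])CCC1`, C4 carries a methyl group and is joined by a double bond to N6, inside a five-membered ring; N6 holds a positive charge and bears O8, which holds a negative charge. In `COC[C:7]#[C:1]C`, C7 and C1 are joined by a triple bond; C7 carries a methoxymethyl group and C1 a methyl group.

Put side by side, the step is `C[C:4]1=[N+:6]([O-:8])CCC1.COC[C:7]#[C:1]C>>COC[C:7]1=[C:1](C)[C@:4]2(C)CCC[N:6]2[O:8]1`. Two bonds form, C4-C1 and O8-C7, C7-C1 drops to a double bond, and C4-N6 drops to a single bond. The step drawn here, read from left to right, is a 1,3-dipolar cycloaddition of a nitrone to an alkyne. At the saddle point the reacting atoms C4, N6, O8, C7 and C1 form a ring of five atoms.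

The saddle point and the minima on both sides were optimised at B3LYP-D3(BJ)/def2-SVP; every other level here is a single point on those geometries. What barrier does that level give? What do the other levels give for this same saddle point, and how far does each stand from the first number?

Here the level is B3LYP-D3(BJ)/def2-SVP in the gas phase, energies are told in electronic energy and a barrier is measured from the separated molecules, save where something else is named. On that footing the step has a barrier that comes to 9.8 kcal/mol in electronic energy above the separated molecules at B3LYP-D3(BJ)/def2-SVP in the gas phase. The single point at the next level gives the step a barrier that comes to 14.1 kcal/mol in electronic energy above the separated molecules at M06-2X/6-311+G(d,p)//B3LYP-D3(BJ)/def2-SVP in the gas phase. The remaining level gives it a barrier that comes to 13.5 kcal/mol in electronic energy above the separated molecules at PBE0-D3(BJ)/def2-TZVP//B3LYP-D3(BJ)/def2-SVP in the gas phase.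

Now the reaction energies, in the same order of levels. The calculation starts from a reaction energy that comes to -45.2 kcal/mol in electronic energy between the separate, relaxed molecules of the two sides at B3LYP-D3(BJ)/def2-SVP in the gas phase. The next single point brings a reaction energy that comes to -44.9 kcal/mol in electronic energy between the separate, relaxed molecules of the two sides at M06-2X/6-311+G(d,p)//B3LYP-D3(BJ)/def2-SVP in the gas phase. The remaining one brings a reaction energy that comes to -44.6 kcal/mol in electronic energy between the separate, relaxed molecules of the two sides at PBE0-D3(BJ)/def2-TZVP//B3LYP-D3(BJ)/def2-SVP in the gas phase.

Back to the barrier, then: how far does each single point stand from the geometry's own level? Set against B3LYP-D3(BJ)/def2-SVP, M06-2X/6-311+G(d,p)//B3LYP-D3(BJ)/def2-SVP raises the barrier, counted from the separated molecules, by 4.3 kcal/mol; both barriers are in electronic energy in the gas phase. For the remaining level, set against B3LYP-D3(BJ)/def2-SVP, PBE0-D3(BJ)/def2-TZVP//B3LYP-D3(BJ)/def2-SVP raises the barrier, counted from the separated molecules, by 3.7 kcal/mol; both barriers are in electronic energy in the gas phase.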